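In `C[C:9](=O)[O:2]/[C:6](C)=[N:1]/CC#N>>C[C:9](=O)[N:1](CC#N)[C:6](C)=[O:2]`, C6 of the reactant carries a methyl group and O2, and a double bond joins it to N1. N1 carries a methylene carbon, and that methylene carbon carries a cyano group. O2 links C6 to C9, the carbonyl carbon of an acetyl group, so C9 bears a methyl group and a doubly bonded oxygen.

As drawn, from left to right, this step is a Mumm rearrangement.

Which atoms carry the change? There are four: C9, O2, C6 and N1. In the reactant they stand in an open chain in that order, with C9 and N1 three bonds apart along it and with no bond between them.

Which bonds change? One bond forms and one breaks. N1-C9 forms. O2-C9 breaks. Of the two bonds that stay, C6-O2 rises to a double bond and C6-N1 drops to a single bond.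

What is new in the product? The product is `C[C:9](=O)[N:1](CC#N)[C:6](C)=[O:2]`. N1 now bears three carbons: C6, C9 and the methylene carbon. C6 now bears O2 as a doubly bonded oxygen beside its methyl group, and O2 has C6 as its one neighbour. Two carbonyl groups now sit on N1.

What stays untouched? The cyano group, the methylene carbon and both methyl groups have no bond of their own that changes as drawn. Neither side has a ring, and neither side has a formal charge. The atoms on the two sides are the same, so one molecule becomes one isomer.

How high is the barrier to this change?

Electronic energies in the gas phase, barriers from the reactant at its lowest located minimum; both levels on geometries from B3LYP-D3(BJ)/def2-SVP.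

This step's barrier reads 17.3 kcal/mol at B3LYP-D3(BJ)/def2-SVP and 20.2 kcal/mol at ωB97M-V/def2-TZVP, a move by +2.9 kcal/mol. The 96 steps of its class computed alike show +1.9 kcal/mol in the median for that change, eight of ten between +0.8 kcal/mol and +2.7 kcal/mol: this step lies over the upper end of that span. For a next step of this class computed alike: add the class's median to the barrier at B3LYP-D3(BJ)/def2-SVP and allow for 1.1 kcal/mol: in eight of ten or more of these steps the sum lay that near the barrier at ωB97M-V/def2-TZVP. This step's own sum, 19.2 kcal/mol, misses its barrier at ωB97M-V/def2-TZVP by 1.0 kcal/mol: within the allowance; that allowance is the span's longer side: a step can lie beyond the nearer end of the span and within the allowance; taken as it is, the barrier at B3LYP-D3(BJ)/def2-SVP misses that at ωB97M-V/def2-TZVP by 2.9 kcal/mol; this step is itself among the 96 steps counted.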